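What has to happen to the bonds in `O=Cc1ccc([C:7]#[N+:9][S-:8])cc1.[CH:6]#[CH:1]>>O=Cc1ccc(-[c:7]2[n:9][s:8][cH:1][cH:6]2)cc1`, and how high is the barrier for it?

Two bonds have to be made, C7-C6 and S8-C1, and each of the triple bonds C7-N9 and C6-C1 drops to a double bond. As drawn, from left to right, this step is a 1,3-dipolar cycloaddition of a nitrile sulfide to an alkyne.

Let us take the two molecules one at a time. The nitrile sulfide `O=Cc1ccc([C:7]#[N+:9][S-:8])cc1` is built on a benzene ring with two groups para to each other. One is an aldehyde group, whose bonds stay as they are from start to finish. The other is a chain of three atoms in a row: C7, N9 and S8. C7 is bonded to a ring carbon and, by a triple bond, to N9. N9 carries a formal positive charge. S8, at the end of the chain, carries a formal negative charge and has N9 as its one neighbour. The two ends of the chain are thus C7 and S8, and these are the atoms that take on new partners.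

The other molecule is acetylene, `[CH:6]#[CH:1]`: two carbons, C6 and C1, joined by a triple bond. Each carbon bears one hydrogen and no other group. The labels tell us which carbon goes where: C6 bonds to C7, and C1 bonds to S8. N9 gains no new neighbour and stays between C7 and S8.

The product `O=Cc1ccc(-[c:7]2[cH:6][cH:1][s:8][n:9]2)cc1` holds a new five-membered ring, an isothiazole, closed by C7-C6 and S8-C1. C7 now bears the aryl group, N9 and C6, while S8 bears N9 and C1, and C1 and C6 each keep their hydrogen.

Barriers from the separated molecules, in electronic energy, in the gas phase, on geometries optimised at B3LYP-D3(BJ)/def2-SVP. 6.3 kcal/mol at B3LYP-D3(BJ)/def2-SVP, 9.9 kcal/mol at ωB97M-V/def2-TZVP: this step's barrier moves by +3.6 kcal/mol between the two. The class's own record, 298 steps computed alike: a median move of +3.9 kcal/mol, eight of ten from +3.2 kcal/mol to +5.3 kcal/mol: this step lies inside that span. In eight of ten or more of these steps the class's median, added to the barrier at B3LYP-D3(BJ)/def2-SVP, gave the barrier at ωB97M-V/def2-TZVP to within 1.4 kcal/mol: on a next step of the class computed alike allow for that much. Tried on this step: 10.2 kcal/mol expected, 9.9 kcal/mol found at ωB97M-V/def2-TZVP: off by 0.3 kcal/mol, inside the allowance.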